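`C1C[N+:7]([O-:6])=[CH:9]C1.C[C:5](C)=[CH:3]C(F)F`

Which computed quantity changes along with the barrier when four alkenes, differing only in the group on C3, close a ring with one and the same cyclic partner?

The difluoromethyl member displays what all four have in common: `C1C[N+:7]([O-:6])=[CH:9]C1.C[C:5](C)=[CH:3]C(F)F>>C[C:5]1(C)[C@@H:9]2CCC[N:7]2[O:6][C@@H:3]1C(F)F`. The partner is the same throughout, `C1C[N+:7]([O-:6])=[CH:9]C1`: a ring of five atoms in which N7 carries O6 and stands in a double bond to C9, with a positive formal charge on N7 and a negative one on O6. The alkene of this member is `C[C:5](C)=[CH:3]C(F)F`, with two methyl groups on C5 and, on C3, one hydrogen and the difluoromethyl group. Read from the drawing, two bonds form: C9-C5 and O6-C3. Across the arrow, C9-N7 drops to a single bond and C5-C3 drops to a single bond. The reacting atoms C9, C5, C3, O6 and N7 make up a ring of five atoms at the transition state. In the product, `C[C:5]1(C)[C@@H:3](C(F)F)[O:6][N:7]2CCC[C@H:9]21`, this new ring shares C9 and N7 with the old one. These bond changes are the same in every member.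

What differs sits directly on a reacting atom: C3, the alkene carbon that bonds to O6. C5, the alkene carbon that bonds to C9, carries the same two methyl groups in all four. The remaining alkenes are `C[C:5](C)=[CH:3]OC(F)(F)F` for the trifluoromethoxy member, `C[C:5](C)=[CH:3]C(F)(F)F` for the trifluoromethyl member and `C[C:5](C)=[CH:3][N+](=O)[O-]` for the nitro member. Grouped by the atom that joins the group to C3, the difluoromethyl and trifluoromethyl members have a carbon there, the trifluoromethoxy member an oxygen and the nitro member a nitrogen. Grouped by fluorine, three members carry it: two fluorine atoms on the carbon next to C3 in the difluoromethyl member, three in the trifluoromethyl member, and three on the carbon beyond the oxygen in the trifluoromethoxy member. The nitro group holds no fluorine and has a positive formal charge on its nitrogen and a negative one on an oxygen.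

How high is each barrier? For the energies, the level is ωB97M-V/def2-TZVP//B3LYP-D3(BJ)/def2-SVP in the gas phase, the energies are given in electronic energy and a barrier is counted from the separated molecules, unless something else is named. Taking a carbon-joined group and the oxygen-joined one, the barrier in electronic energy above the separated molecules at ωB97M-V/def2-TZVP//B3LYP-D3(BJ)/def2-SVP in the gas phase for the trifluoromethoxy member, 16.4 kcal/mol, is higher than that for the difluoromethyl member, 14.5 kcal/mol. For the remaining pair, the barrier in electronic energy above the separated molecules at ωB97M-V/def2-TZVP//B3LYP-D3(BJ)/def2-SVP in the gas phase for the nitro member, 13.5 kcal/mol, is lower than that for the trifluoromethyl member, 15.5 kcal/mol. Across the series the calculation finds a range of 2.9 kcal/mol between the lowest and the highest value of the barrier in electronic energy above the separated molecules at ωB97M-V/def2-TZVP//B3LYP-D3(BJ)/def2-SVP in the gas phase in the series.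

Does the reaction energy go along with the barrier here? In rising order of the reaction energy in electronic energy between the separate, relaxed molecules of the two sides at ωB97M-V/def2-TZVP//B3LYP-D3(BJ)/def2-SVP in the gas phase: the trifluoromethoxy member, -37.9 kcal/mol; the nitro member, -34.0 kcal/mol; the difluoromethyl member, -31.3 kcal/mol; the trifluoromethyl member, -29.7 kcal/mol. Among the four members, in two of the three pairs that differ in both, the lower barrier in electronic energy above the separated molecules at ωB97M-V/def2-TZVP//B3LYP-D3(BJ)/def2-SVP in the gas phase goes with the higher reaction energy between the separate, relaxed molecules of the two sides, in the other one with the lower: the two do not go one way together.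

The next matter is the two new bonds at the transition state. How evenly have they changed, and how far have they come? For these two questions, the bond orders are of Wiberg's kind, in the IAO basis, at B3LYP-D3(BJ)/def2-SVP. In rising order of the synchronicity at the transition state: the nitro member, 0.78; the trifluoromethyl member, 0.93, and the trifluoromethoxy member, 0.94, and the difluoromethyl member, 0.95, about the same. On average the two forming bonds stand at 39% of their change in bond order at the transition state of the trifluoromethoxy member, and the transition state of the trifluoromethoxy member is early. Beside that figure stand the remaining members: on average the two forming bonds stand at 45% of their change in bond order at the transition state of the trifluoromethyl member, on average the two forming bonds stand at 44% of their change in bond order at the transition state of the difluoromethyl member, and on average the two forming bonds stand at 44% of their change in bond order at the transition state of the nitro member. The transition state of the trifluoromethyl member is central, and the transition state of the difluoromethyl member is central. The transition state of the nitro member is central, and at the transition state of the nitro member, O6-C3 is less advanced than C9-C5.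

Last come the distances themselves, starting with the bond on the carbon that bears the varied group. The optimised structures have O6-C3 measuring 2.02 Å at the transition state of the difluoromethyl member and O6-C3 measuring 2.01 Å at the transition state of the trifluoromethoxy member; the remaining two have O6-C3 measuring 2.02 Å at the transition state of the trifluoromethyl member and O6-C3 measuring 2.05 Å at the transition state of the nitro member.

Does the length of C9-C5 go along with the barrier here? In rising order of the length of C9-C5 at the transition state: the nitro member, 2.04 Å; the trifluoromethyl member, 2.12 Å, and the difluoromethyl member, 2.15 Å, about the same; the trifluoromethoxy member, 2.19 Å. Among the four members, in every pair that differs in both, the lower barrier in electronic energy above the separated molecules at ωB97M-V/def2-TZVP//B3LYP-D3(BJ)/def2-SVP in the gas phase goes with the shorter C9-C5 distance at the transition state.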